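Question: for the rearrangement `NC(=O)/[CH:4]=[CH:7]/[CH2:3][O:8][C:2]#[N:1]>>NC(=O)[C@@H:4]([N:1]=[C:2]=[O:8])[CH:7]=[CH2:3]`, how high is the barrier, how long are the two changing bonds at the saddle point, and where on the path does the saddle point lie?

The forecaster could see the two drawn structures, the list of bonds that change, the method and the medium; no computed energy, length or bond order was available to it. In the reactant `NC(=O)/[CH:4]=[CH:7]/[CH2:3][O:8][C:2]#[N:1]` the oxygen O8 carries the cyano group made of C2 and N1 and is bonded to the methylene carbon C3. C3 is joined to C7, and C7 is doubly bonded to C4, which bears the carboxamide group. In the product `NC(=O)[C@@H:4]([N:1]=[C:2]=[O:8])[CH:7]=[CH2:3]` the nitrogen sits on C4. The drawn change is this: N1-C4 forms, O8-C3 breaks, C2-O8 rises to a double bond, C3-C7 rises to a double bond, N1-C2 drops to a double bond and C7-C4 drops to a single bond. The reacting atoms N1, C2, O8, C3, C7 and C4 form a ring of six atoms at the transition state, with the carbonyl group of the carboxamide s-cis to the reacting C7-C4 double bond.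

The forecaster reasoned that turning the triple bond into a cumulated system should cost little, and that the isocyanate should be much more stable than the cyanate. It reasoned that the carboxamide would draw density from C4 and that its conjugation with the alkene would be lost, which should add some cost. The forecaster thought that the s-cis arrangement would add a further penalty through eclipsing. From these points a moderate barrier was expected. Because the step was expected to release much energy, the forecaster concluded that the saddle point should come early. The breaking bond O8-C3 should then be only partly stretched, while N1-C4 was expected to remain long.

Now the computed geometry. The optimised saddle point, with a single imaginary frequency of 261i cm-1, has N1-C4 at 2.47 Å at the transition state. The forecast of 2.30 Å for N1-C4 is 0.17 Å shorter than the calculated value. The breaking bond starts with O8-C3 at 1.47 Å at the reactant end of the path, and the saddle point shows O8-C3 at 2.06 Å at the transition state. On this second length, the forecast of 1.98 Å for O8-C3 is 0.08 Å shorter than the calculated value and counts as a hit.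

How far have the bonds come? A word on definitions is needed here: charges are IAO charges and bond orders are Wiberg bond orders in the IAO basis, at B3LYP-D3(BJ)/def2-SVP. By that measure N1-C4 stands at 17% of its change in bond order at the transition state, and O8-C3 stands at 62% of its change in bond order. The ring also shows a C2-O8 bond order of 1.54 and an N1-C2 bond order of 2.36. In the calculation on average the two forming and breaking bonds stand at 40% of their change in bond order. As to the place of the saddle point on the path, the blind forecast that the transition state would be early holds: this is an early transition state.

The energies remain, and their convention comes in front of them: what follows is free energy (harmonic, 1 M) at ωB97M-V/def2-TZVP on geometries from B3LYP-D3(BJ)/def2-SVP in the gas phase wherever nothing else is named, with each barrier counted from the minimum at the reactant end of the path. The two ends of the path are separated by a -26.0 kcal/mol reaction energy in free energy (harmonic, 1 M) between the minima at the two ends of the path at ωB97M-V/def2-TZVP//B3LYP-D3(BJ)/def2-SVP in the gas phase. The climb from the cyanate to the saddle point is a barrier in free energy (harmonic, 1 M) above the minimum at the reactant end of the path at ωB97M-V/def2-TZVP//B3LYP-D3(BJ)/def2-SVP in the gas phase that comes to 17.7 kcal/mol. For this height, the blind forecast of 24.0 kcal/mol for the barrier in free energy (harmonic, 1 M) above the minimum at the reactant end of the path at ωB97M-V/def2-TZVP//B3LYP-D3(BJ)/def2-SVP in the gas phase lies 6.3 kcal/mol over the calculated value.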